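In `CC[C:3](=[O:7])/[C:2](Cl)=[C:6](/C)[O:9][Si:8](C)(C)C>>CC/[C:3]([O:7][Si:8](C)(C)C)=[C:2](\Cl)[C:6](C)=[O:9]`, the left side carries a trimethylsilyl group on O9. O9 stands on C6, which also bears a methyl group. C6 is doubly bonded to C2, and C2 bears a chlorine atom. C2 is singly bonded to C3, a carbonyl carbon that bears an ethyl group and the doubly bonded O7. The double bond as drawn has C3 and O9 on one side of it, with the methyl group on the side opposite C3.

What travels from the left side to the right side? Go through the groups one at a time. The ethyl group, the methyl group and the chlorine atom all stay on their carbons. The trimethylsilyl group does not stay: on the right side it stands on O7. O7-Si8 forms and O9-Si8 breaks, and the carbon skeleton stays whole. One bond to silicon forms and one bond to silicon breaks.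

What happens to the bonds between the two oxygens? The atoms O7, C3, C2, C6 and O9 make a chain of five, with silicon going from one end to the other. Reading along that chain, O7-C3 drops to a single bond, C3-C2 rises to a double bond, C2-C6 drops to a single bond, and C6-O9 rises to a double bond.

What kind of molecule comes out? It is an isomer of the reactant, and its skeleton is of the same kind. The carbonyl group now sits at C6, next to the methyl group. The silyloxy end now sits at C3, next to the ethyl group. The chlorine atom stays on the central carbon, C2. The new double bond as drawn has O7 and C6 on one side of it, with the ethyl group on the side of the chlorine atom.

How high is the barrier to this shift?

No structure was relaxed in a solvent: each number there rests on single points at the gas-phase geometries and is set against the gas phase; energies are electronic, at B3LYP-D3(BJ)/def2-SVP, the barrier counted from the minimum at the reactant end of the path; 0.5 kcal/mol or less counts as about the same.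

The calculation finds a barrier of 9.8 kcal/mol in the gas phase.

In acetonitrile the barrier moves up 0.3 (conductor-like model) and 0.0 (SMD), in toluene up 0.1 and down 0.1, in kcal/mol: all four lie within 0.5 and count as about the same as in the gas phase.

The charges are IAO charges.

The labelled atoms are the silicon Si8, the oxygens O7 and O9, and the carbons C2, C3 and C6: O7-Si8 forms, O9-Si8 breaks, C3-C2 rises to a double bond, C6-O9 rises to a double bond, O7-C3 drops to a single bond, and C2-C6 drops to a single bond.

At the transition state the labelled atoms bear about as much charge, signs aside, as at the reactant end of the path: within 0.10 e.

Of every 100 of the 8,461 steps computed alike whose labelled atoms bear about as much charge, signs aside, at the transition state, within 0.10 e, acetonitrile in the conductor-like model lowers the barrier in 54, leaves it about the same in 33 and raises it in 13: this step is one of the 33 with about the same barrier; in SMD acetonitrile leaves this step's barrier about the same.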